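`FC(F)(F)[N+:4](=[O:5])[O-:3].C[CH:9]=[CH2:8]`

Two bonds have to be made, O5-C8 and O3-C9, and they reach from the two oxygens of the nitro group to the two carbons of the double bond. O5-N4 drops to a single bond, and C8-C9 drops to a single bond. Both oxygens stay on N4, so the product is a ring of five atoms: C9, O3, N4, O5 and C8. For the methyl member the whole change is `FC(F)(F)[N+:4](=[O:5])[O-:3].C[CH:9]=[CH2:8]>>C[C@@H:9]1[O:3][N:4](C(F)(F)F)[O:5][CH2:8]1`, and for the methoxycarbonyl member it is `FC(F)(F)[N+:4](=[O:5])[O-:3].COC(=O)[CH:9]=[CH2:8]>>COC(=O)[C@@H:9]1[O:3][N:4](C(F)(F)F)[O:5][CH2:8]1`.

The partner that brings the oxygens is `O=[N+]([O-])C(F)(F)F` in both reactions. The other partner differs in one group on C9: methyl in `[CH2:8]=[CH:9]C`, methoxycarbonyl in `[CH2:8]=[CH:9]C(=O)OC`. C9 is an atom that gains a bond, and the group sits right on it. C8, the other end of the double bond, carries only hydrogens.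

Anyone choosing between these two alkenes has some plain questions. What does the swap do to the barrier? Does the new bond at the substituted carbon keep pace with the one at the bare end? What charge sits on each carbon as the bonds form?

Start with the energies: barriers are counted from the separated molecules; unless something else is named they are given in electronic energy, in the gas phase, at ωB97M-V/def2-TZVP//B3LYP-D3(BJ)/def2-SVP. From the methoxycarbonyl member to the methyl member the barrier in electronic energy above the separated molecules at ωB97M-V/def2-TZVP//B3LYP-D3(BJ)/def2-SVP in the gas phase goes down by 1.5 kcal/mol, from 21.4 kcal/mol to 19.9 kcal/mol.

Now the transition states. Charges are IAO charges and bond orders are Wiberg bond orders in the IAO basis, at B3LYP-D3(BJ)/def2-SVP. Take O3-C9, the bond on the carbon with the group, beside O5-C8: how far has each come? At the transition state of the methyl member, O5-C8 and O3-C9 are about equally far along. How evenly do the bonds change in each member? The synchronicity at the transition state of the methyl member, 0.97, is larger than that at the transition state of the methoxycarbonyl member, 0.91. Where on the path does the saddle point sit, and what of the overall progress? The transition state is central in both members, and the two members are about the same in the mean share of their change in bond order that the two forming bonds have made and the charge on O5, all at the transition state.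

Next the charges, beginning at the carbon with the group: the charge on C9 at the transition state of the methyl member, -0.04 e, is more positive than that at the transition state of the methoxycarbonyl member, -0.12 e. At the oxygen bonding to that carbon, the charge on O3 at the transition state of the methyl member, -0.35 e, is more negative than that at the transition state of the methoxycarbonyl member, -0.32 e.

Where does the step end? The reaction energy in electronic energy between the separate, relaxed molecules of the two sides at ωB97M-V/def2-TZVP//B3LYP-D3(BJ)/def2-SVP in the gas phase for the methoxycarbonyl member, -18.0 kcal/mol, is higher than that for the methyl member, -23.5 kcal/mol. As a second look at the barriers, the barrier in electronic energy above the separated molecules at B3LYP-D3(BJ)/def2-SVP in the gas phase for the methoxycarbonyl member, 15.7 kcal/mol, is higher than that for the methyl member, 13.9 kcal/mol.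

That leaves C8, the methylene end of the double bond, where the charge on C8 at the transition state of the methoxycarbonyl member, -0.17 e, is more positive than that at the transition state of the methyl member, -0.21 e. Does the charge on C8 go along with the barrier in this pair?

In this pair the lower barrier in electronic energy above the separated molecules at ωB97M-V/def2-TZVP//B3LYP-D3(BJ)/def2-SVP in the gas phase goes with the more negative charge on C8 at the transition state.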